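The forecaster reasoned first about the far end of the substrate in this step: `CCc1c(O)c(=O)ccn1Cc1cc2ccc(OC[C:1]#[CH:4])cc2oc1=O.C1CCC([N:6]=[N+:3]=[N-:2])CC1>>CCc1c(O)c(=O)ccn1Cc1cc2ccc(OC[c:1]3[cH:4][n:6](C4CCCCC4)[n:3][n:2]3)cc2oc1=O`. It reasoned that the large ring portion should have little electronic effect on the alkyne, being remote from it.

The drawing shows a cycloaddition of an azide to a terminal alkyne that gives the 1,4-triazole. In the reactants, C4 carries the alkyne hydrogen and C1 carries the methylene next to the ether oxygen, while N6 is the azide nitrogen that bears the cyclohexyl group. In the product, C4-N6 and C1-N2 are new bonds that close the triazole ring.

The forecaster expected the oxygen near the alkyne to withdraw slightly by induction and to help marginally. It judged the cyclohexyl group to be a simple alkyl donor that should make the azide slightly richer in electrons. The forecaster argued that the real cost should lie in distortion, since the azide would have to bend and the alkyne would have to deform before the favourable orbital interaction could develop. It expected that cost to dominate the barrier. The forecaster also reasoned that attraction between two large partners should offer some stabilisation. It therefore expected a barrier a little lower than for the smallest model pairs.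

For the geometry, the forecaster reasoned that a strongly exothermic step should have an early transition state, and it expected both forming bonds to be long there. The forecaster expected C4-N6 to be slightly shorter than C1-N2.

Reading this as a synthetic chemist, I ask two plain questions: how high is the climb, and how long are the two new bonds at the top?

Behind the coordinates and energies stands a neural network potential, OrbMol v2. The potential mimics ωB97M-V with def2-TZVPD. A small network trained on related steps at the potential's target DFT level corrected both geometries and energies. Counting starts at the isolated molecules, with gas-phase electronic energy. Across the two sides of the drawing, the energy balance is a reaction energy of -79.5 kcal/mol between the separate, relaxed molecules of both sides. For the climb itself, the calculation arrives at a barrier that comes to 15.1 kcal/mol. The blind forecast of 19.0 kcal/mol for the barrier ended up 3.9 kcal/mol too high. The barrier comes from a single starting conformer.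

Now the bonds. Charges and Wiberg bond orders come from GFN2-xTB. The saddle point has a bond order of 0.27 for C4-N6 at the saddle point and a bond order of 0.26 for C1-N2. Within the alkyne and azide parts, the same structure has a bond order of 2.59 for C4-C1, a bond order of 1.49 for N6-N3 and a bond order of 2.07 for N3-N2.

For the lengths, the product gives the reference, with a C4-N6 separation of 1.35 Å at the product end of the path and a C1-N2 distance of 1.36 Å at the end of the path. The optimised saddle point shows C4-N6 measuring 2.10 Å. The forecast of 2.14 Å for C4-N6 proved 0.04 Å too long. Its other new contact shows a C1-N2 separation of 2.18 Å at the saddle. The forecast of 2.20 Å for C1-N2 ended up 0.02 Å too long.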